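Start with what is drawn. The reactant `[H]/N=[C:8](/[O:5][C:9]#N)[O:4]C` has one central carbon, C8, that carries three heteroatoms: an imine nitrogen with its hydrogen, the oxygen O4 of a methoxy group, and the oxygen O5. O5 in turn carries C9, the carbon of a cyano group. The products are `C[O:4][C:9]#N` and `N=[C:8]=[O:5]`. In the first, C9 is bonded to O4 and the methyl group is still on O4. In the second, C8 keeps its nitrogen and O5 and nothing else.

Reading one side against the other gives the list of changes. O4-C9 forms. O5-C9 breaks. C8-O4 breaks. C8-O5, drawn single in the reactant, rises to a double bond. The atoms C8, O4, C9 and O5 close a ring of four atoms at the transition state. The cyano group moves from one oxygen to the other and the molecule comes apart into two.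

A forecaster who saw only these structures reasoned that a lone pair on O4 could attack the cyano carbon directly. It reasoned that such a transfer should avoid a forbidding climb. The forecaster argued that the imine nitrogen would support C8 while O4 leaves, and that the new carbon-oxygen double bond should help as well. It thought that two breaking bonds and the small ring would still cost something, so it expected a middling climb. On the sequence, the forecaster expected the cyano group to be handed over with C8-O4 still mostly in place, and expected C8-O4 to give way only afterwards. The path would then run in two stages through its one transition state. That transition state should sit midway, the forecaster thought, since the new bond and one breaking bond would both be partly changed there.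

Now along the path, from the reactant end. Two conventions are needed: bond orders are Wiberg bond orders in the IAO basis, and the level is B3LYP-D3(BJ)/def2-SVP in the gas phase and the energies are given in electronic energy, unless something else is named; a barrier is counted from the minimum at the reactant end of the path.

Near the start of the stretch, the thing to look at is the distance between O4 and the cyano carbon, next to the two old bonds of the ring. 4% into the stretch of the path in which the bonds change, the electronic energy at B3LYP-D3(BJ)/def2-SVP in the gas phase stands at 21.5 kcal/mol above the minimum at the reactant end of the path; O4-C9 is 2.00 Å long (bond order 0.09), O5-C9 is 1.34 Å long (1.07), C8-O4 is 1.36 Å long (1.00).

Next comes the top of the path. For its place, the transition state comes at 47% of the stretch of the path in which the bonds change. The blind forecast that the transition state would be central holds: judged by how far the bond changes have come, the transition state is central. The calculation puts there a barrier in electronic energy above the minimum at the reactant end of the path at B3LYP-D3(BJ)/def2-SVP in the gas phase that comes to 57.5 kcal/mol. A single-point energy on the same geometries yields a barrier in electronic energy above the minimum at the reactant end of the path at ωB97M-V/def2-TZVP//B3LYP-D3(BJ)/def2-SVP in the gas phase that comes to 58.0 kcal/mol. Set against these heights, the blind forecast of 33.0 kcal/mol for the barrier in electronic energy above the minimum at the reactant end of the path at B3LYP-D3(BJ)/def2-SVP in the gas phase lies 24.5 kcal/mol under the calculated value.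

How do the two breaking bonds stand relative to each other? At the top, O5-C9 and C8-O4 are about equally far along at the transition state. The midpoints of their changes are these: O5-C9 reaches half of its change at 47% of the stretch of the path in which the bonds change, and C8-O4 reaches half of its change at 49% of that stretch. As to the sequence, the blind forecast that O5-C9 would change before C8-O4 along the path does not hold: along the path O5-C9 and C8-O4 change together. Concerning the course of the whole path: the forecast that the path would run in two stages does not hold: the path has a single stage.

What remains is the product end, where the two fragments are to be checked: the methoxy oxygen with its new partner, and the two old bonds of the ring. 99% into the stretch of the path in which the bonds change, the electronic energy at B3LYP-D3(BJ)/def2-SVP in the gas phase stands at 12.3 kcal/mol above the minimum at the reactant end of the path; O4-C9 is 1.30 Å long (bond order 1.11), O5-C9 is 2.19 Å long (0.05), C8-O4 is 2.14 Å long (0.06).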